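What could the forecaster see, and what was hidden? It had the two drawn molecules, the four bonds that change, and the kind of energy asked for; no computed length, charge or energy was before it. To fix the names: partner A is `C[OH:1]`, which bears O1 and H1, and partner B is `[H]/N=[CH:7]/[C:6](=C)C`, which bears C6 and C7. As drawn, O1-H1 breaks and C6-C7 breaks, while O1-C6 forms and H1-C7 forms, giving `C=[C:6](C)[O:1]C` and `[CH2:7]=N`. The reacting atoms O1, H1, C7 and C6 make a ring of four atoms at the transition state.

The forecaster reasoned that nothing would let the imine nitrogen relay the hydrogen, so that the four atoms would have to close a tight ring. It reasoned that the hydrogen would migrate with poor overlap in such a ring, and that the carbon-carbon single bond would have to be cut with scant electronic help. The forecaster argued that the methyl group and the nitrogen would polarise the skeleton too weakly for an addition followed by a fragmentation. From this it expected a barrier of the kind it associated with four-centre processes. The forecaster judged the products to be the poorer side in energy, and it expected a late transition state on that ground. The migrating hydrogen should, to the forecaster, sit roughly midway but closer to C7. The forecaster pictured the oxygen as approaching a trigonal carbon still partly tied to C7, so that the new bond to C6 should be long yet engaged.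

What has to be known to begin with is where the hydrogen sits. The optimised saddle point has H1-C7 at 1.44 Å at the transition state, against H1-C7 at 1.10 Å at the product end of the path. The blind forecast of 1.35 Å for H1-C7 at the transition state is 0.09 Å shorter than the calculated value and counts as a hit. How close has the oxygen come to its carbon? The same structure shows O1-C6 at 1.61 Å, and the finished bond is O1-C6 at 1.37 Å at the product end of the path. On this distance, the blind forecast of 1.90 Å for O1-C6 at the transition state is 0.29 Å longer than the calculated value.

Lengths alone say nothing on how far each bond has changed, and for that a convention is needed: charges are IAO charges and bond orders are Wiberg bond orders in the IAO basis, at B3LYP-D3(BJ)/def2-SVP. By that count O1-C6 has made 65% of its change in bond order at the transition state, and H1-C7 has made 36% of its change in bond order. For the two breaking bonds, O1-H1 has made 42% of its change in bond order, and C6-C7 has made 39% of its change in bond order. By these bond orders the hydrogen is less than halfway from O1 to C7, so the guess that it would sit closer to C7 does not hold. The overall figure is this: on average the four forming and breaking bonds stand at 46% of their change in bond order. As to where the saddle point lies on the path, the blind forecast that the transition state would be late does not hold: the saddle point is central.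

How high is the climb? An energy needs its terms stated: unless something else is named, an energy here is an electronic energy at M06-2X/def2-TZVP on geometries from B3LYP-D3(BJ)/def2-SVP in the gas phase, and a barrier is counted from the separated molecules. Deforming the two molecules costs an electronic distortion energy of partner A of 31.0 kcal/mol at B3LYP-D3(BJ)/def2-SVP in the gas phase and an electronic distortion energy of partner B of 53.7 kcal/mol at B3LYP-D3(BJ)/def2-SVP in the gas phase. The calculation arrives at a barrier in electronic energy above the separated molecules at M06-2X/def2-TZVP//B3LYP-D3(BJ)/def2-SVP in the gas phase that comes to 97.3 kcal/mol. The blind forecast of 60.0 kcal/mol for the barrier in electronic energy above the separated molecules at M06-2X/def2-TZVP//B3LYP-D3(BJ)/def2-SVP in the gas phase lies 37.3 kcal/mol under the calculated value.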